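In `COC(OC)[C:1]1=[CH:10][CH2:7][CH:6]=[CH:5][CH2:3]1>>COC(OC)[c:1]1[cH:10][cH:7][cH:6][cH:5][cH:3]1.[H][H]`, a dimethoxymethyl group sits on C1, an alkene carbon of the six-membered ring and the direct neighbour of the methylene carbon C3. As drawn, from left to right, this step is a loss of dihydrogen from a cyclohexa-1,4-diene to an arene. The central carbon of that group bears two methoxy groups and one hydrogen, and neither oxygen is bonded to the ring. The reactant `COC(OC)[C:1]1=[CH:10][CH2:7][CH:6]=[CH:5][CH2:3]1` has two methylene carbons, C3 and C7, and two ring double bonds, C1-C10 and C5-C6. C3 stands between C1 and C5, and C7 stands between C10 and C6. Each methylene carbon bears two hydrogens, of which one leaves: H3 on C3 and H7 on C7. The C3-H3 bond and the C7-H7 bond break, and H3 and H7 are joined in the new H7-H3 bond of the departing molecule `[H][H]`. The product `COC(OC)[c:1]1[cH:10][cH:7][cH:6][cH:5][cH:3]1` has a new benzene ring, in which C3 and C7 each bear one hydrogen. Gas phase, electronic energies, barriers from the reactant at its lowest located minimum; the geometries come from B3LYP-D3(BJ)/def2-SVP. From B3LYP-D3(BJ)/def2-SVP to B3LYP-D3(BJ)/def2-TZVP this step's barrier goes from 46.5 kcal/mol to 46.8 kcal/mol: by +0.3 kcal/mol. Over 100 steps of the class, computed alike, that change has a median of +0.4 kcal/mol; its middle eight tenths run from +0.2 kcal/mol to +0.6 kcal/mol: this step lies inside that span. The barrier at B3LYP-D3(BJ)/def2-SVP with the class's median added came within 0.2 kcal/mol of the barrier at B3LYP-D3(BJ)/def2-TZVP in eight of ten or more of these steps: allow for as much on a next step of the class. This step's own barriers, 46.5 kcal/mol at B3LYP-D3(BJ)/def2-SVP and 46.8 kcal/mol at B3LYP-D3(BJ)/def2-TZVP, differ by 0.3 kcal/mol; once the median is added the distance is 0.1 kcal/mol (the sum: 46.9 kcal/mol): within the allowance. This step belongs to the 100 steps counted.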